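`O=[C:2]1[CH2:5]/[C:8](=C\c2ncco2)[O:9]1>>O=[C:2]=[O:9].C(c1ncco1)=[C:8]=[CH2:5]`

`O=[C:2]1[CH2:5]/[C:8](=C\c2ccncc2)[O:9]1>>O=[C:2]=[O:9].C(c1ccncc1)=[C:8]=[CH2:5]`

Read from left to right, both reactions drawn here are of one class: each is a loss of carbon dioxide from a 4-alkylidene beta-lactone to an allene.

Same in both reactions: a four-membered lactone ring carrying an exocyclic carbon-carbon double bond. Going round the ring: carbonyl carbon C2, methylene carbon C5, C8, ring oxygen O9, then back to C2. C8 is the ring end of the exocyclic double bond; the outer carbon of that bond carries one hydrogen and one heteroaromatic ring. The bond changes are identical for the oxazol-2-yl member and the 4-pyridyl member. Two bonds break, C5-C2 and O9-C8, and the drawing has no bond forming between atoms that were apart. C5-C8 rises to a double bond, and so does C2-O9. The one group that changes is the heteroaromatic ring. In the oxazol-2-yl member it is an oxazole ring, five-membered with one oxygen and one nitrogen, attached through the carbon between those two. In the 4-pyridyl member it is a pyridine ring, six-membered with one nitrogen, attached through the carbon opposite that nitrogen. Either group sits on the outer alkene carbon, which is bonded to C8, so it stands next to a reacting atom. Products: carbon dioxide, built from C2, its carbonyl oxygen and O9, and an allene running C5, C8, outer carbon, with the group on the outer carbon.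

One set of geometries, from the gas phase, serves both media; a barrier means, for both members, the height above the reactant at its lowest located minimum; the numbers compared are electronic energies at B3LYP-D3(BJ)/def2-SVP; no lower barrier is named where the two lie within 1.0 kcal/mol.

In the gas phase, the oxazol-2-yl member has a barrier of 53.3 kcal/mol and the 4-pyridyl member one of 49.8 kcal/mol; the 4-pyridyl member's is the lower by 3.5 kcal/mol.

The oxazol-2-yl member comes to a barrier of 50.9 kcal/mol in a conductor-like polarizable continuum model of acetonitrile, the 4-pyridyl member to one of 48.6 kcal/mol, a gap of 2.3 kcal/mol with the 4-pyridyl member as the lower.

Set against the gas phase, the conductor-like model of acetonitrile moves the oxazol-2-yl member's barrier by -2.4 kcal/mol and the 4-pyridyl member's by -1.2 kcal/mol; the 4-pyridyl member's barrier less the oxazol-2-yl member's makes a gap of -3.5 kcal/mol before the change and of -2.3 kcal/mol after, a move of 1.2 kcal/mol.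

With 48 pairs of 48 reactions of this class counted, by size, the median move is 2.4 kcal/mol for a barrier and 1.3 kcal/mol for a gap, and eight gaps of ten move by 2.5 kcal/mol or less; where the gap is called in the gas phase, in 35 pairs, the order holds in the conductor-like model of acetonitrile in 31, turns in 1 and is too close to call in 3; this pair is one of those counted.

With a further pair of the class in view, the gap in the conductor-like model of acetonitrile is estimated as the gap in the gas phase, plus or minus 2.5 kcal/mol in eight cases of ten; the barriers themselves move somewhat further: 2.4 kcal/mol in the median against 1.3 kcal/mol, less than twice as far; none of these numbers says how accurate the continuum model is.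

Worked on this pair: a move of 1.2 kcal/mol, within the allowance of 2.5 kcal/mol; the 4-pyridyl member has the lower barrier in the gas phase and in the conductor-like model of acetonitrile alike: the order holds.

How often such an estimate holds was counted on some computed cases of the class; for further cases it may hold less often.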